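`CC(C)/[CH:1]=[S+:5]/[O-:7].CC[C:2](C)=[CH2:3]`

Five atoms make up the ring in which the bonds change: C1, S5, O7, C3 and C2. The reaction as drawn is `CC(C)/[CH:1]=[S+:5]/[O-:7].CC[C:2](C)=[CH2:3]>>CC[C@:2]1(C)[C@H:1](C(C)C)[S:5][O:7][CH2:3]1`. The step drawn here, read from left to right, is a 1,3-dipolar cycloaddition of a sulfine (a thiocarbonyl oxide) to an alkene.

On the left, C1 carries a hydrogen and an isopropyl group and is double-bonded to S5. S5 is joined to O7, and the two carry a formal positive and a formal negative charge. In the alkene, C2 carries a methyl group and an ethyl group, while C3 is a methylene end with two hydrogens. C2 and C3 are joined by a double bond. Two bonds form, C1-C2 and O7-C3, and the new bonds close a five-membered ring in the drawn product. There, C1 is bonded to C2 and S5, O7 links S5 to C3, and no formal charge remains. C1-S5 drops to a single bond, and C2-C3 drops to a single bond. The transition state has the exo shape, with methyl as the reference group on the alkene.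

The drawing says which atoms end up joined and leaves open how the path runs between its two ends. What follows is electronic energy at B3LYP-D3(BJ)/def2-SVP in the gas phase wherever nothing else is named, with each barrier counted from the complex of the two partners. Bond orders are Wiberg bond orders in the IAO basis.

The atoms to watch are C1 with C2, and O7 with C3. 2% into the stretch of the path in which the bonds change, the electronic energy at B3LYP-D3(BJ)/def2-SVP in the gas phase stands at 7.7 kcal/mol above the complex of the two partners; C1-C2 is 2.74 Å long (bond order 0.05), O7-C3 is 2.56 Å long (0.06).

The next matter is the top of the climb. Where on the path does the transition state lie? The transition state comes at 49% of the stretch of the path in which the bonds change.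

How long are C1-C2 and O7-C3 at that point, and what bond orders do they carry? 49% into the stretch of the path in which the bonds change, the electronic energy at B3LYP-D3(BJ)/def2-SVP in the gas phase stands at 18.6 kcal/mol above the complex of the two partners; C1-C2 is 2.26 Å long (bond order 0.37), O7-C3 is 2.08 Å long (0.37). The climb to this saddle point comes out as a barrier of 18.6 kcal/mol in electronic energy above the complex of the two partners at B3LYP-D3(BJ)/def2-SVP in the gas phase. Beside it stands a barrier of 27.1 kcal/mol in electronic energy above the complex of the two partners at ωB97M-V/def2-TZVP//B3LYP-D3(BJ)/def2-SVP in the gas phase.

How much of their change in bond order have the two new bonds made by the transition state? The two forming bonds have made 38% of their change in bond order at the transition state, on average: by that measure (under 40% early, over 60% late) it is early; where it lies on the way, in per cent of the stretch, is another measure.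

The two new bonds lie on opposite sides of the ring, one at each end of the sulfine. Do C1-C2 and O7-C3 change together, or one after the other? Along the path C1-C2 and O7-C3 change together. At the saddle point, C1-C2 and O7-C3 are about equally far along at the transition state. The path runs in one stage.

On the far side of the saddle point, the atoms to look at are again C1 with C2, and O7 with C3. 98% into the stretch of the path in which the bonds change, the electronic energy at B3LYP-D3(BJ)/def2-SVP in the gas phase stands at 18.3 kcal/mol below the complex of the two partners; C1-C2 is 1.74 Å long (bond order 0.90), O7-C3 is 1.52 Å long (0.92). At 98% of that stretch the path is not yet at its end: the energy there lies 11.4 kcal/mol above the minimum at the product end of the path. The step as a whole has a reaction energy of -29.7 kcal/mol in electronic energy between the minima at the two ends of the path at B3LYP-D3(BJ)/def2-SVP in the gas phase. A basis as small as def2-SVP describes oxidised sulfur poorly. On the same geometries the more reliable ωB97M-V/def2-TZVP gives this step a reaction energy of -25.2 kcal/mol.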